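The methyl member: `C/[N+:9]([CH2-:2])=[CH:8]/C.N#CC[CH:7]=[CH2:6]>>C[N:9]1[CH2:2][C@@H:7](CC#N)[CH2:6][C@H:8]1C`

The acetyl member: `C/[N+:9]([CH2-:2])=[CH:8]/[C:4](C)=O.N#CC[CH:7]=[CH2:6]>>C[N:9]1[CH2:2][C@H:7](CC#N)[CH2:6][C@@H:8]1[C:4](C)=O`

Taken from left to right as drawn, the one reaction is a 1,3-dipolar cycloaddition of an azomethine ylide to an alkene and so is the other.

Both the methyl member and the acetyl member have the same alkene on the left-hand side: a terminal double bond C6-C7, with a cyanomethyl group on C7. Beside it stands an azomethine ylide, a chain of three atoms, C2, N9 and C8. N9 carries a methyl group and the formal plus charge, C2 is a methylene end with the formal minus charge, and a double bond joins N9 to C8. The right-hand side of each reaction is one molecule, a saturated five-membered ring of N9, C2, C7, C6 and C8. Two bonds form: C8-C6 and C2-C7. C6-C7 drops to a single bond, and the double bond between N9 and C8 is a single bond on the right. The formal charges on N9 and C2 are gone. No bond is broken outright. The one group that changes sits on C8: a methyl group in the methyl member, an acetyl group in the acetyl member, attached through its carbonyl carbon C4. On the left, C8 is the ylide carbon double-bonded to N9; on the right, it is the ring carbon joined to N9 and C6. On both sides, the group stands directly on an atom whose bonds change.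

Gas phase and electronic energy are common to the four reaction energies; the same structures, those optimised at B3LYP-D3(BJ)/def2-SVP, are used at both levels; reaction energies are ranked with their signs, the more negative being the lower, and not ranked at 1.0 kcal/mol or less apart; both reaction energies are defined alike: the difference between the separate, relaxed molecules of the two sides, with the left-hand side subtracted.

The reaction energies at B3LYP-D3(BJ)/def2-SVP are -69.3 kcal/mol (the methyl member) and -52.5 kcal/mol (the acetyl member), so that the methyl member lies 16.8 kcal/mol lower.

At B3LYP-D3(BJ)/def2-TZVP the reaction energy of the methyl member is -62.0 kcal/mol and that of the acetyl member -45.1 kcal/mol; the methyl member's reaction energy is the lower of the two, by 16.9 kcal/mol.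

Subtracting the methyl member's reaction energy from the acetyl member's gives the energy of a formal exchange: the acetyl member's reaction forwards, the methyl member's backwards.

Between B3LYP-D3(BJ)/def2-SVP and B3LYP-D3(BJ)/def2-TZVP the shifts in reaction energy are +7.3 kcal/mol for the methyl member, +7.4 kcal/mol for the acetyl member: the difference goes from +16.8 kcal/mol to +16.9 kcal/mol, a change of 0.1 kcal/mol.

For 381 pairs from 354 reactions of the class, this change of level shifts a reaction energy by 6.7 kcal/mol and the difference within a pair by 0.5 kcal/mol, median sizes; in eight pairs out of ten the difference changes by at most 1.1 kcal/mol; 298 pairs can be ranked at B3LYP-D3(BJ)/def2-SVP, and at B3LYP-D3(BJ)/def2-TZVP the ranking is unchanged in 260, reversed in none and lost, as too close, in 38; that count includes this pair.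

In the case of one more pair from this class, the difference at B3LYP-D3(BJ)/def2-SVP is kept as the estimate at B3LYP-D3(BJ)/def2-TZVP, with 1.1 kcal/mol either way covering eight cases out of ten; the lower member stays the lower in 260 of 298 pairs that can be ranked; one reaction energy alone shifts by 6.7 kcal/mol in the median, at least double the 0.5 kcal/mol of a difference; what is measured is the change of level, not the error of either level.

For this pair the rule is off by 0.1 kcal/mol, a miss within the 1.1 kcal/mol that covers eight pairs in ten; and the methyl member keeps the lower reaction energy from B3LYP-D3(BJ)/def2-SVP to B3LYP-D3(BJ)/def2-TZVP.

How often such an estimate holds was counted on some computed cases of the class; for further cases it may hold less often.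

On the same geometries the more reliable ωB97M-V/def2-TZVP gives reaction energies of -73.8 kcal/mol for the methyl member and -57.9 kcal/mol for the acetyl member.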